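Student: How do `O=[C:4]=[CH:2]F` and `[O:1]=[CH:3]CC1OCCO1` turn into `O=C1O[C@H](CC2OCCO2)[C@H]1F`, and how high is the barrier on the way?

Tutor: Start with the bonds that have to be made and broken. Two bonds form, C2-C3 and C4-O1. C2-C4 drops to a single bond, and C3-O1 drops to a single bond as well. Now let us place those atoms in the drawings. In the ketene, C4 is the central carbon, double-bonded to its own outer oxygen and to C2, and C2 carries the fluorine and a hydrogen. In the aldehyde, C3 is the carbonyl carbon and O1 is its oxygen. C3 also carries a hydrogen and a methylene group, and that methylene leads to a five-membered ring with two oxygens. None of that ring's bonds has to change.

Walk round the new connections: C2 is joined to C4, C4 to O1, O1 to C3 and C3 back to C2, so a ring closes. The product holds a four-membered ring. In it, C4 keeps its outer oxygen as a carbonyl group, C2 keeps the fluorine and its hydrogen, and C3 keeps its hydrogen and the side chain. C2 and C3 are both stereocentres in the product as drawn.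

That leaves three open questions. Where on the path does the transition state lie? How high is it? And do the two new bonds change together or one after the other?

We need two conventions before going on. For the energies, unless something else is named, an energy here is an electronic energy at B3LYP-D3(BJ)/def2-SVP in the gas phase, and a barrier is counted from the complex of the two partners. For the bonds, bond orders are Wiberg bond orders in the IAO basis and charges are IAO charges. Every position along the path is counted through the stretch in which the bonds change, going from the reactant end toward the product end.

Watch two distances in the molecule, C2-C3 and C4-O1, each with its bond order. 26% into the stretch of the path in which the bonds change, the electronic energy at B3LYP-D3(BJ)/def2-SVP in the gas phase stands at 12.8 kcal/mol above the complex of the two partners; C2-C3 is 2.51 Å long (bond order 0.16), C4-O1 is 1.84 Å long (0.37).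

Now turn to the top of the path, the saddle point that separates the reactant side from the product side. Where does it sit? The transition state lies at 30% of the stretch of the path in which the bonds change, and judged by how far the bond changes have come, the transition state is early.

How high is that saddle point? The calculation finds a barrier in electronic energy above the complex of the two partners at B3LYP-D3(BJ)/def2-SVP in the gas phase that comes to 13.3 kcal/mol. Beside it stands a barrier in electronic energy above the complex of the two partners at ωB97M-V/def2-TZVP//B3LYP-D3(BJ)/def2-SVP in the gas phase that comes to 15.7 kcal/mol.

Next comes the question of the two new bonds, taken one at a time along the stretch. C4-O1 reaches half of its change at 33% of the stretch of the path in which the bonds change, and C2-C3 reaches half of its change at 46% of that stretch.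

Now go on past the saddle point toward the product and look at the same two distances again, the ones that become ring bonds. 75% into the stretch of the path in which the bonds change, the electronic energy at B3LYP-D3(BJ)/def2-SVP in the gas phase stands at 7.7 kcal/mol below the complex of the two partners; C2-C3 is 1.85 Å long (bond order 0.79), C4-O1 is 1.40 Å long (0.92).

As for the shape of the whole route from the complex to the ring, the path runs in one stage.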